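In `[N-:1]=[N+:3]=[O:7].COc1ccccc1C[C:2]#[CH:6]>>COc1ccccc1C[c:2]1[n:1][n:3][o:7][cH:6]1`, the bonds to be made are O7-C6 and N1-C2. As drawn, from left to right, this step is a 1,3-dipolar cycloaddition of nitrous oxide to an alkyne. No drawn bond breaks outright: the pairs O7-N3, N3-N1 and C6-C2 remain joined on the product side. On the reactant side stand two separate molecules. Nitrous oxide is a chain of three atoms, N1, N3 and O7, drawn with two double bonds, with a formal negative charge on the end atom N1 and a formal positive charge on the central atom N3. The other molecule is a benzene ring with two groups on neighbouring ring carbons: a methoxy group and a methylene group that carries the alkyne. The alkyne is terminal, with C2 bound to the methylene group and C6 bearing a hydrogen. The product is one neutral molecule built around a five-membered ring of one oxygen, two nitrogens and two carbons. Within it, the sequence runs C2, N1, N3, O7, C6 and back to C2. The new O7-C6 bond therefore ties the oxygen end of the chain to the carbon with the hydrogen, and the new N1-C2 bond ties the nitrogen end to the carbon with the methylene group.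

The energies are electronic, in the gas phase; the two levels differ in how the energy is computed, not in the structures: the geometries are those of B3LYP-D3(BJ)/def2-SVP; reaction energies are differences between the separate, relaxed molecules of the two sides. The reaction energy of this step is -42.3 kcal/mol at B3LYP/def2-SVP, -46.7 kcal/mol at B3LYP-D3(BJ)/def2-SVP; that is a shift of -4.4 kcal/mol. Among the 56 steps counted for this class, the median shift is -5.3 kcal/mol and eight of ten fall between -6.6 kcal/mol and -4.1 kcal/mol; among those counted, this step lies inside that span. For a further step in this class, take 5.3 kcal/mol off its reaction energy at B3LYP/def2-SVP to estimate the one at B3LYP-D3(BJ)/def2-SVP; 1.3 kcal/mol is the margin, that span's farthest reach from its median; what the margin covers is the shift's spread among the counted steps, not the error of either level. For this step the rule yields -42.3 kcal/mol less 5.3 kcal/mol, that is -47.6 kcal/mol, against -46.7 kcal/mol at B3LYP-D3(BJ)/def2-SVP, 0.9 kcal/mol away, inside the margin.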